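`CC(=O)[C:2](C)=[N+:5]=[N-:9].C[C:1]#[C:4]c1ccoc1`

The diazo carbon C2 of `CC(=O)[C:2](C)=[N+:5]=[N-:9]` carries a methyl group and an acetyl group, and it is bonded to N5, which is in turn bonded to the terminal nitrogen N9. The alkyne `C[C:1]#[C:4]c1ccoc1` has a methyl group on C1 and a furyl ring on C4. The reaction as drawn is `CC(=O)[C:2](C)=[N+:5]=[N-:9].C[C:1]#[C:4]c1ccoc1>>CC(=O)[C@:2]1(C)[N:5]=[N:9][C:1](C)=[C:4]1c1ccoc1`. C2-C4 and N9-C1 form as new bonds, and the product holds a ring of five atoms. The step drawn here, read from left to right, is a 1,3-dipolar cycloaddition of a diazo compound to an alkyne.

From these structures one would expect several features to bear on the climb. The forecaster reasoned that the acetyl group would draw electron density from C2 and leave the dipole less nucleophilic. It judged that the orbital match with the alkyne would be mediocre. The forecaster argued that joining two fully substituted atoms at C2 and C4 would add a further cost. The furyl ring was thought to do little to lower the overall cost. The forecaster concluded that these features would raise the barrier above that of a simple diazo addition. For the overall change the forecaster expected a strongly downhill step. It reasoned that a triple bond and a cumulated diazo system would give way to two new single bonds plus a carbon-carbon and a nitrogen-nitrogen double bond. It judged that the five-membered ring and the lost conjugation at C2 would cost only a little.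

How high is the climb in the calculation? The setting, unless another is named: electronic energy, ωB97M-V/def2-TZVP//B3LYP-D3(BJ)/def2-SVP, the gas phase, with a barrier measured from the separated molecules. The calculation finds a barrier of 18.5 kcal/mol at ωB97M-V/def2-TZVP//B3LYP-D3(BJ)/def2-SVP in the gas phase, in electronic energy, above the separated molecules. The blind forecast of 22.0 kcal/mol for the barrier in electronic energy above the separated molecules at ωB97M-V/def2-TZVP//B3LYP-D3(BJ)/def2-SVP in the gas phase proved 3.5 kcal/mol too high.

A second starting point is the complex of the two partners. The same saddle point then presents a barrier of 25.7 kcal/mol at ωB97M-V/def2-TZVP//B3LYP-D3(BJ)/def2-SVP in the gas phase, in electronic energy, above the complex of the two partners. The distance between the two zeros can also be read at the level of the geometries. Counted from the complex of the two partners the barrier in electronic energy at B3LYP-D3(BJ)/def2-SVP in the gas phase is 9.2 kcal/mol higher than counted from the separated molecules. One caution: in a basis of this size each partner borrows the other's basis functions once the two are close, which lowers the complex and the transition state by a few kcal/mol against the separated molecules (basis-set superposition).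

The next variable is the level of theory, and the structures stay fixed while it changes. With the saddle point and the minima on both sides kept as optimised at B3LYP-D3(BJ)/def2-SVP, the barrier in electronic energy above the separated molecules in the gas phase comes to 14.5 kcal/mol at B3LYP-D3(BJ)/def2-SVP, 13.0 kcal/mol at B3LYP-D3(BJ)/6-31G(d), 17.1 kcal/mol at M06-2X/6-31G(d) and 18.5 kcal/mol at ωB97M-V/def2-TZVP. Set against the geometry's own level, from B3LYP-D3(BJ)/def2-SVP to B3LYP-D3(BJ)/6-31G(d)//B3LYP-D3(BJ)/def2-SVP the barrier, counted from the separated molecules, falls by 1.5 kcal/mol; both barriers are in electronic energy in the gas phase. In the same comparison, from B3LYP-D3(BJ)/def2-SVP to M06-2X/6-31G(d)//B3LYP-D3(BJ)/def2-SVP the barrier, counted from the separated molecules, rises by 2.6 kcal/mol; both barriers are in electronic energy in the gas phase.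

The last variable is the medium. The barrier, counted from the separated molecules, rises by 2.8 kcal/mol on the way from the gas phase into a conductor-like polarizable continuum model of acetonitrile, at B3LYP-D3(BJ)/def2-SVP, in electronic energy, and the barrier, counted from the separated molecules, rises by 2.9 kcal/mol on the way from the gas phase into the SMD (solvation model based on density) continuum model of acetonitrile, at B3LYP-D3(BJ)/def2-SVP, in electronic energy. Turning to the second solvent, the barrier, counted from the separated molecules, rises by 1.5 kcal/mol on the way from the gas phase into a conductor-like polarizable continuum model of toluene, at B3LYP-D3(BJ)/def2-SVP, in electronic energy, and the barrier, counted from the separated molecules, rises by 2.1 kcal/mol on the way from the gas phase into the SMD (solvation model based on density) continuum model of toluene, at B3LYP-D3(BJ)/def2-SVP, in electronic energy.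

What remains is where the step leads. The step comes to a -51.4 kcal/mol reaction energy at ωB97M-V/def2-TZVP//B3LYP-D3(BJ)/def2-SVP in the gas phase, in electronic energy, between the separate, relaxed molecules of the two sides. The blind forecast of -40.0 kcal/mol for the reaction energy in electronic energy between the separate, relaxed molecules of the two sides at ωB97M-V/def2-TZVP//B3LYP-D3(BJ)/def2-SVP in the gas phase proved 11.4 kcal/mol too high. The path carries a -44.1 kcal/mol reaction energy at ωB97M-V/def2-TZVP//B3LYP-D3(BJ)/def2-SVP in the gas phase, in electronic energy, between the minima at the two ends of the path. It also carries a -39.0 kcal/mol reaction energy at B3LYP-D3(BJ)/def2-SVP in the gas phase, in electronic energy, between the minima at the two ends of the path.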